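The question is which bonds change in the step `CC(C)/[C:5](=[CH:1]/[CH-:3][N+:4](C)=[CH2:10])[CH3:2]>>CC(C)[C:5](/[CH:1]=[CH:3]\[N:4](C)[CH3:10])=[CH2:2]`, and how high its barrier is. C5 carries an isopropyl group and the methyl carbon C2, which holds H2, and C5 is double-bonded to C1. C1 is joined to C3, which bears the formal negative charge. C3 is joined to N4, which bears the formal positive charge, a methyl group and the methylene end C10.

As drawn, from left to right, this step is a [1,6] shift of hydrogen from a methyl group, cis to the dipole on the far carbon of the vinyl group, to the methylene end of a vinyl azomethine ylide, giving an N-methyl-1-aminodiene.

As drawn, H2-C10 forms and H2-C2 breaks. In the same step C2-C5 and C1-C3 each rise to a double bond, while C5-C1 and N4-C10 each drop to a single bond. The product carries no formal charges. That leaves three questions: where does H2 stand at the saddle point, how far has each bond come, and how high is the climb?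

The calculation places H2 between C2 and C10 with lengths of 1.52 Å for H2-C10 and 1.28 Å for H2-C2 at the transition state. The ends of the path carry an H2-C2 distance of 1.12 Å at the reactant end of the path and an H2-C10 distance of 1.11 Å at the product end of the path. The saddle point has a single imaginary frequency of 911i cm-1, and H2-C10 makes up 58% of the stretching of the two forming and breaking bonds in the imaginary mode.

For progress along the bonds, the bond orders are of Wiberg's kind, in the IAO basis and the charges are IAO charges. Around H2, the saddle point shows a bond order of 0.35 for H2-C10 at the transition state and a bond order of 0.58 for H2-C2. H2-C10 stands at 34% of its change in bond order, and H2-C2 stands at 35% of its change in bond order. At the transition state, H2-C2 and H2-C10 are about equally far along. Along the chain, the same structure shows a bond order of 1.27 for C2-C5 at the transition state and a bond order of 1.40 for C1-C3. Next come a bond order of 1.45 for C5-C1 and a bond order of 1.22 for N4-C10. The saddle point is early, and the path has a single stage.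

What charge does H2 carry on the way across? It has a charge of 0.13 e on H2 at the reactant end of the path and a charge of 0.14 e on H2 at the transition state. And the two carbons that share it? C2 has a charge of -0.39 e on C2 at the reactant end of the path and a charge of -0.38 e on C2 at the transition state. C10 has a charge of -0.35 e on C10 at the reactant end of the path and a charge of -0.31 e on C10 at the transition state.

Now the climb. What follows is enthalpy at B3LYP-D3(BJ)/def2-SVP in the gas phase, with each barrier counted from the reactant at its lowest located minimum, wherever nothing else is named. The step costs a barrier of 2.8 kcal/mol above the reactant at its lowest located minimum, in enthalpy at B3LYP-D3(BJ)/def2-SVP in the gas phase. Where does it end? The step closes with a reaction energy of -19.9 kcal/mol between the reactant and the product, each at its lowest located minimum, in enthalpy at B3LYP-D3(BJ)/def2-SVP in the gas phase.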